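The bonds of this step change inside a ring of six atoms, and the reaction as drawn shows which ones: `C[C:9](=[CH2:8])[C:7](F)=[CH2:4].CCC[CH:3]=[O:1]>>CCC[C@@H:3]1[CH2:4][C:7](F)=[C:9](C)[CH2:8][O:1]1`. As drawn, from left to right, this step is a hetero-Diels-Alder reaction of a diene with a heterodienophile. In the diene `[CH2:8]=[C:9](C)[C:7](=[CH2:4])F`, the four-carbon chain runs C4, C7, C9, C8; fluorine sits on C7, a methyl group sits on C9, and C4 and C8 are the two methylene ends. In the heterodienophile `CCC[CH:3]=[O:1]`, C3 carries the propyl group and is doubly bonded to O1. Two new bonds close the ring: C4-C3 forms at one end of the diene, and C8-O1 forms at the other. C7-C9 rises to a double bond. C4-C7 and C9-C8 each drop to a single bond, and C3-O1 drops to a single bond. The product `CCC[C@@H:3]1[CH2:4][C:7](F)=[C:9](C)[CH2:8][O:1]1` holds a six-membered ring of five carbons and one oxygen, in which O1 links C3 to C8. The optimised transition state is endo, with propyl as the reference group.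

One saddle point can carry several barrier values, each correct for its own setting. How high is this one? How does the value respond when the level of theory is exchanged? What does a surrounding continuum do to it? And where does the step end?

For what comes now, energies are given in electronic energy at ωB97M-V/def2-TZVP//B3LYP-D3(BJ)/def2-SVP in the gas phase and a barrier is counted from the separated molecules, unless something else is named. The climb to this saddle point comes out as a 25.9 kcal/mol barrier in electronic energy above the separated molecules at ωB97M-V/def2-TZVP//B3LYP-D3(BJ)/def2-SVP in the gas phase.

Exchange of the level of theory comes next. Keeping the structures of the saddle point and of the minima on both sides as B3LYP-D3(BJ)/def2-SVP gave them, the barrier in electronic energy above the separated molecules in the gas phase is 20.6 kcal/mol at B3LYP-D3(BJ)/def2-SVP, 19.6 kcal/mol at B3LYP-D3(BJ)/6-31G(d), 26.5 kcal/mol at M06-2X/def2-TZVP, 26.8 kcal/mol at ωB97X-D/def2-TZVP and 25.9 kcal/mol at ωB97M-V/def2-TZVP. Each of these values can then be set against the level that supplied the geometries. In electronic energy in the gas phase, the change from B3LYP-D3(BJ)/def2-SVP to B3LYP-D3(BJ)/6-31G(d)//B3LYP-D3(BJ)/def2-SVP moves the barrier, counted from the separated molecules, by 1.0 kcal/mol: the two values count as about the same. In the next comparison, in electronic energy in the gas phase, the change from B3LYP-D3(BJ)/def2-SVP to M06-2X/def2-TZVP//B3LYP-D3(BJ)/def2-SVP raises the barrier, counted from the separated molecules, by 5.9 kcal/mol. In the third, in electronic energy in the gas phase, the change from B3LYP-D3(BJ)/def2-SVP to ωB97X-D/def2-TZVP//B3LYP-D3(BJ)/def2-SVP raises the barrier, counted from the separated molecules, by 6.2 kcal/mol.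

The continuum calculations come last, and each of them starts from the same reference. For one solvent, two models are available. At B3LYP-D3(BJ)/def2-SVP, in electronic energy, a conductor-like polarizable continuum model of acetonitrile in place of the gas phase raises the barrier, counted from the separated molecules, by 1.3 kcal/mol. With the second model, at B3LYP-D3(BJ)/def2-SVP, in electronic energy, the SMD (solvation model based on density) continuum model of acetonitrile in place of the gas phase moves the barrier, counted from the separated molecules, by 0.8 kcal/mol: the two values count as about the same. A different solvent gives the remaining pair. At B3LYP-D3(BJ)/def2-SVP, in electronic energy, a conductor-like polarizable continuum model of toluene in place of the gas phase moves the barrier, counted from the separated molecules, by 0.7 kcal/mol: the two values count as about the same. With the second model, at B3LYP-D3(BJ)/def2-SVP, in electronic energy, the SMD (solvation model based on density) continuum model of toluene in place of the gas phase moves the barrier, counted from the separated molecules, by 0.5 kcal/mol: the two values count as about the same.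

What separates the two ends of the path, once the ring has closed? The path has a -23.8 kcal/mol reaction energy in electronic energy between the minima at the two ends of the path at B3LYP-D3(BJ)/def2-SVP in the gas phase. The step has a -24.9 kcal/mol reaction energy in electronic energy between the minima at the two ends of the path at ωB97M-V/def2-TZVP//B3LYP-D3(BJ)/def2-SVP in the gas phase.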